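Read from the drawing, `C/C(C(=O)N(C)C)=[C:3]1/[CH2:1][C:6](=O)[O:8]1>>CC(C(=O)N(C)C)=[C:3]=[CH2:1].O=[C:6]=[O:8]` has a methylene group at C1, a carbonyl oxygen on C6, and a double bond from C3 out of the ring to a carbon bearing a methyl group and a dimethylamide group. The step drawn here, read from left to right, is a loss of carbon dioxide from a 4-alkylidene beta-lactone to an allene. The reactant `C/C(C(=O)N(C)C)=[C:3]1/[CH2:1][C:6](=O)[O:8]1` holds a four-membered ring in which C1 links C3 to the carbonyl carbon C6, and the ring oxygen O8 links C6 back to C3. Two bonds of this ring break: C1-C6 and O8-C3. The ring opens into two molecules. In the allene `[CH2:1]=[C:3]=C(C)C(=O)N(C)C`, C1-C3 rises to a double bond, and C3 now bears two double bonds and no oxygen. In carbon dioxide `O=[C:6]=[O:8]`, C6-O8 rises to a double bond, and C6 now bears two oxygen atoms and no other carbon. Geometries from B3LYP-D3(BJ)/def2-SVP; on them electronic energies in the gas phase, barriers from the reactant at its lowest located minimum. This step's barrier reads 51.0 kcal/mol at M06-2X/def2-TZVP and 50.3 kcal/mol at ωB97M-V/def2-TZVP, a move by -0.7 kcal/mol. In its class, 60 steps computed alike, the same change comes to -1.1 kcal/mol in the median and to between -1.4 kcal/mol and -0.7 kcal/mol in eight of ten: this step lies at the upper edge of that span. What carries over to a next step computed alike is the barrier at M06-2X/def2-TZVP plus the class's median, with an allowance of 0.4 kcal/mol, as an estimate of the barrier at ωB97M-V/def2-TZVP: in the class itself that held for eight of ten or more of the steps. If nothing is added, this step's barrier at M06-2X/def2-TZVP is 0.7 kcal/mol off the one at ωB97M-V/def2-TZVP; the sum with the median, 49.9 kcal/mol, is 0.4 kcal/mol off, within the allowance. This step is itself among the 60 steps counted.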